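Of the two new bonds in this step, which one has got further by the time the system reaches its transition state? Here is the step as we draw it on the board: `C[C:1]#[N+:3][O-:2].CS[C:6]1=[CH:7]C(=O)C=CC1=O>>CS[C@@:6]12C(=O)C=CC(=O)[C@@H:7]1[C:1](C)=[N:3][O:2]2`. As drawn, from left to right, this step is a 1,3-dipolar cycloaddition of a nitrile oxide to an alkene. Partner A is `C[C:1]#[N+:3][O-:2]`, which bears C1, O2 and N3, and partner B is `CS[C:6]1=[CH:7]C(=O)C=CC1=O`, which bears C6 and C7.

Let us read the drawing slowly. Two bonds form, C1-C7 and O2-C6, and they close a ring of five atoms through C1, N3, O2, C6 and C7. C7-C6 drops to a single bond, and C1-N3 drops from a triple to a double bond. C1 carries a methyl group. C6 carries the methylthio group, C7 carries a hydrogen, and each of them stands next to a ring carbonyl. The two ends of the carbon-carbon double bond differ, and the ends of partner A differ too, one carbon and one oxygen. Do both new bonds grow in one motion? Which partner gives electrons to which?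

Charges are IAO charges and bond orders are Wiberg bond orders in the IAO basis, at B3LYP-D3(BJ)/def2-SVP. We turn to the transition state. The optimised structure has C1-C7 at 2.10 Å and O2-C6 at 2.40 Å at the transition state. For scale, the finished ring has a C1-C7 distance of 1.52 Å at the product end of the path and an O2-C6 distance of 1.44 Å. In terms of bonding, we find a bond order of 0.34 for C1-C7 at the transition state and a bond order of 0.17 for O2-C6. How far has each come? C1-C7 has covered 36% of the way to its product bond order, and O2-C6 has covered 18% of the way to its product bond order. As for the sequence, along the path O2-C6 lags behind C1-C7. Where does this point lie between the two ends? The transition state is early, and the path has a single stage.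

Now for the direction of electron flow. Partner A has given up 0.03 e of charge at the transition state, and partner B has taken up 0.03 e of charge at the transition state. On the orbital side, the gap from the HOMO of partner B to the LUMO of partner A at B3LYP-D3(BJ)/def2-SVP, 7.3 eV, is larger than the gap from the HOMO of partner A to the LUMO of partner B at B3LYP-D3(BJ)/def2-SVP, 3.2 eV.

For the energies, unless something else is named, an energy here is a free energy (harmonic, 1 atm) at ωB97M-V/def2-TZVP on geometries from B3LYP-D3(BJ)/def2-SVP in the gas phase and a barrier is counted from the complex of the two partners. What does it cost to bend each partner into shape? The electronic distortion energy of partner B at B3LYP-D3(BJ)/def2-SVP in the gas phase, 4.6 kcal/mol, is smaller than that of partner A, 20.0 kcal/mol. Their contact brings an electronic interaction energy of -24.3 kcal/mol between the two distorted partners at the transition state at B3LYP-D3(BJ)/def2-SVP in the gas phase.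

How high is the climb, then? The calculation gives a barrier that comes to 17.7 kcal/mol in free energy (harmonic, 1 atm) above the complex of the two partners at ωB97M-V/def2-TZVP//B3LYP-D3(BJ)/def2-SVP in the gas phase. And where does the step finish? We arrive at a -28.7 kcal/mol reaction energy in free energy (harmonic, 1 atm) between the minima at the two ends of the path at ωB97M-V/def2-TZVP//B3LYP-D3(BJ)/def2-SVP in the gas phase.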